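The forecaster thought first of the small ring among the products. The starting material `C[CH:2]1[C:6](=O)[NH:3]N[C:5]1=O` is a five-membered ring holding two nitrogens, two carbonyl carbons and the methyl-bearing C2. It falls apart into `C[CH:2]=[C:6]=O` and the three-membered ring `O=[C:5]1N[NH:3]1`. As drawn, C2-C5 breaks, N3-C6 breaks, and N3-C5 forms, so N3 passes from one carbonyl carbon to the other.

The forecaster reasoned that a three-membered ring of two nitrogens and a carbonyl carbon would be costly to build. It reasoned that the products should therefore lie high in energy above the starting ring. From that the forecaster inferred a transition state that should look like the products. The carbon-carbon bond was expected to be largely gone there, and the new nitrogen-carbon bond was expected to be close to its final length. The forecaster argued that a four-centred passage with poor overlap should push the barrier up. A very high barrier was what the forecaster expected.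

What has to be known to test this? To begin with, where the atoms stand at the saddle point. There the reacting atoms form a ring of four atoms, and the vibrational analysis returns a single imaginary frequency of 452i cm-1.

How close has the nitrogen come to its new carbon? The optimised structure has an N3-C5 distance of 1.53 Å at the transition state. For reference, the finished small ring shows an N3-C5 distance of 1.38 Å at the product end of the path. On this contact, the blind forecast of 1.85 Å for N3-C5 at the transition state was 0.32 Å too long.

How long is the carbon-carbon bond that has to go? It starts from a C2-C5 distance of 1.53 Å at the reactant end of the path, and the saddle point shows a C2-C5 distance of 1.86 Å at the transition state. The forecast of 2.15 Å for C2-C5 was 0.29 Å too long.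

And the third bond, on which nothing was committed? In the calculation it goes from an N3-C6 distance of 1.39 Å at the reactant end of the path to an N3-C6 distance of 2.22 Å at the transition state.

Lengths alone say nothing about how far each bond has changed in kind. A convention is needed: by bond order is meant the Wiberg bond order in the IAO basis, by charge the IAO charge. Counted in this way, N3-C5 has made 72% of its change in bond order at the transition state, and C2-C5 has made 46% of its change in bond order. For the nitrogen's old bond, N3-C6 has made 84% of its change in bond order. The sequence between the carbon-carbon bond and the new bond is settled too: along the path C2-C5 lags behind N3-C5. Which bonds move in the imaginary mode? C2-C5 makes up 51% of the stretching of the three forming and breaking bonds in the imaginary mode, and N3-C6 makes up 38% of the stretching of the three forming and breaking bonds in the imaginary mode. Does the path show any pause? The path has a single stage. Over all three bonds, on average the three forming and breaking bonds stand at 67% of their change in bond order at the transition state. Regarding the place of the saddle point on the path, the blind forecast that the transition state would be late holds: this is a late transition state.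

Only the energies remain, and they too need a convention: what follows is electronic energy at B3LYP-D3(BJ)/def2-SVP in the gas phase wherever nothing else is named, with each barrier counted from the minimum at the reactant end of the path. How costly are the products? Between the two ends the computed path has a reaction energy in electronic energy between the minima at the two ends of the path at B3LYP-D3(BJ)/def2-SVP in the gas phase that comes to 74.3 kcal/mol. How high is the pass? The calculation gives a barrier in electronic energy above the minimum at the reactant end of the path at B3LYP-D3(BJ)/def2-SVP in the gas phase that comes to 100.9 kcal/mol. For this height, the blind forecast of 65.0 kcal/mol for the barrier in electronic energy above the minimum at the reactant end of the path at B3LYP-D3(BJ)/def2-SVP in the gas phase was 35.9 kcal/mol too low.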